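What sits on the reacting atoms? The drawing settles that much: `C/[N+:7]([O-:3])=[CH:8]/c1ccc(Cl)cc1.C[C:9]#[C:6]Br>>C[N:7]1[O:3][C:6](Br)=[C:9](C)[C@@H:8]1c1ccc(Cl)cc1`. C8 carries a hydrogen and the chlorophenyl group and is doubly bonded to N7. N7 bears a methyl group and O3. C6 carries the bromine, C9 carries a methyl group, and the two are joined by a triple bond. As drawn, from left to right, this step is a 1,3-dipolar cycloaddition of a nitrone to an alkyne. Which bonds have to change? C8-C9 forms and O3-C6 forms. C8-N7 drops to a single bond. The triple bond between C9 and C6 is drawn double in the product, whose ring holds the five atoms O3, N7, C8, C9 and C6.

What could be said from the structures alone? The forecaster reasoned that the alkyne lacked a strong acceptor. The forecaster expected bending of the linear alkyne to be the main cost. The forecaster argued that conjugation of the aryl ring with the nitrone would stabilise the reactant and raise the barrier a little. The reaction energy was expected to be negative. The forecaster reasoned that two new sigma bonds would replace two pi bonds. The forecaster argued that relief of the nitrone's charge separation would help. It thought that the lost conjugation with the aryl ring would offset part of this.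

A number means nothing until its convention is fixed: unless the sentence names something else, read every energy as electronic energy at ωB97M-V/def2-TZVP on geometries from B3LYP-D3(BJ)/def2-SVP in the gas phase and every barrier as measured from the separated molecules. How high is the saddle point, then? The calculation gives a barrier that comes to 16.2 kcal/mol above the separated molecules, in electronic energy at ωB97M-V/def2-TZVP//B3LYP-D3(BJ)/def2-SVP in the gas phase. On the height of this climb, the blind forecast of 20.0 kcal/mol for the barrier in electronic energy above the separated molecules at ωB97M-V/def2-TZVP//B3LYP-D3(BJ)/def2-SVP in the gas phase was 3.8 kcal/mol too high.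

Is that the only number that deserves the name of barrier? Next comes a barrier that comes to 17.0 kcal/mol above the separated molecules, in electronic energy with zero-point energy at ωB97M-V/def2-TZVP//B3LYP-D3(BJ)/def2-SVP in the gas phase. The enthalpy of activation is the heat content of the saddle point minus that of the separated molecules, with zero-point and thermal motion counted in. For that quantity the calculation has a barrier that comes to 16.6 kcal/mol above the separated molecules, in enthalpy at ωB97M-V/def2-TZVP//B3LYP-D3(BJ)/def2-SVP in the gas phase.

What does free energy do to the picture? The harmonic treatment brings a barrier that comes to 29.0 kcal/mol above the separated molecules, in free energy (harmonic, 1 atm) at ωB97M-V/def2-TZVP//B3LYP-D3(BJ)/def2-SVP in the gas phase. And the low modes? Treated after Grimme, they bring a barrier that comes to 29.8 kcal/mol above the separated molecules, in free energy (low modes after Grimme, 1 atm) at ωB97M-V/def2-TZVP//B3LYP-D3(BJ)/def2-SVP in the gas phase. Does the standard state matter? The harmonic treatment now yields a barrier that comes to 27.1 kcal/mol above the separated molecules, in free energy (harmonic, 1 M) at ωB97M-V/def2-TZVP//B3LYP-D3(BJ)/def2-SVP in the gas phase. The treatment after Grimme yields a barrier that comes to 27.9 kcal/mol above the separated molecules, in free energy (low modes after Grimme, 1 M) at ωB97M-V/def2-TZVP//B3LYP-D3(BJ)/def2-SVP in the gas phase.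

What if the electronic method itself is changed? Keeping the structures of the saddle point and of the minima on both sides as B3LYP-D3(BJ)/def2-SVP gave them, the barrier in electronic energy above the separated molecules in the gas phase is 12.1 kcal/mol at B3LYP-D3(BJ)/def2-SVP, 10.6 kcal/mol at B3LYP-D3(BJ)/6-31G(d), 16.3 kcal/mol at B3LYP-D3(BJ)/def2-TZVP, 11.4 kcal/mol at PBE0-D3(BJ)/def2-SVP and 16.2 kcal/mol at ωB97M-V/def2-TZVP.

Where does the step lead? The path ends with a reaction energy that comes to -44.6 kcal/mol between the minima at the two ends of the path, in electronic energy at ωB97M-V/def2-TZVP//B3LYP-D3(BJ)/def2-SVP in the gas phase. The geometry's own method has a reaction energy that comes to -38.6 kcal/mol between the minima at the two ends of the path, in electronic energy at B3LYP-D3(BJ)/def2-SVP in the gas phase. The separated species show a reaction energy that comes to -49.7 kcal/mol between the separate, relaxed molecules of the two sides, in electronic energy at ωB97M-V/def2-TZVP//B3LYP-D3(BJ)/def2-SVP in the gas phase. The blind forecast of -40.0 kcal/mol for the reaction energy in electronic energy between the separate, relaxed molecules of the two sides at ωB97M-V/def2-TZVP//B3LYP-D3(BJ)/def2-SVP in the gas phase was 9.7 kcal/mol too high.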